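`CO[C:3](=[CH2:9])[CH2:4][O:6][C:8](SC)=[S:2]`

The ring in which the bonds change, a boat of six reacting atoms at the saddle point, is made up of S2, C8, O6, C4, C3 and C9, and the step as drawn is `CO[C:3](=[CH2:9])[CH2:4][O:6][C:8](SC)=[S:2]>>CO[C:3]([CH2:9][S:2][C:8](SC)=[O:6])=[CH2:4]`. As drawn, from left to right, this step is a concerted [3,3] rearrangement of an O-allylic thiono compound to the S-allylic thiolo compound.

In the reactant, C3 carries a methoxy group and stands between two carbons: it is double-bonded to the methylene end C9 and single-bonded to the methylene C4. C4 is bound through O6 to C8, the thiocarbonyl carbon, which has S2 as its doubly bonded sulfur and a methylthio group as its third substituent. S2 and C9 stand at the two ends of this chain and share no bond in the reactant. S2-C9 forms, a new bond from sulfur to the alkene end, and O6-C4 breaks, which parts the oxygen from the allylic carbon. In the drawing, C8-O6 rises to a double bond, S2-C8 drops to a single bond, C4-C3 rises to a double bond and C3-C9 drops to a single bond. What is new in the product is a carbonyl at C8 with O6 as its oxygen, a sulfur bridge through S2 between C8 and C9, and a methylene end at C4 on the methoxy-bearing C3.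

The two barriers are taken from the reactant at its lowest located minimum; one level serves throughout, B3LYP-D3(BJ)/def2-SVP, for geometries and harmonic frequencies too; free energies are for an ideal gas at 1 atm, 298.15 K; in this class one molecule passes through the saddle point. A free energy of activation holds more than the electronic barrier: the changes in zero-point energy and thermal enthalpy, and the entropy change times minus the temperature. In free energy the barrier of this step reads 25.7 kcal/mol, in electronic energy 26.3 kcal/mol: they differ by the correction, -0.6 kcal/mol. 236 steps counted for the class: a median correction of -0.9 kcal/mol, four in five between -1.6 kcal/mol and -0.1 kcal/mol; this step's correction lies inside that range. For a further step of the class: its electronic barrier less 0.9 kcal/mol, margin 0.8 kcal/mol: enough in at least four of five counted steps. What the median correction gives here, 25.4 kcal/mol, misses the computed 25.7 kcal/mol by 0.3 kcal/mol: inside the margin.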